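In `CO/[CH:3]=[CH:7]/[CH:5]=[CH2:1].C/[N:2]=[CH:8]/C1CC1>>CO[C@@H:3]1[CH:7]=[CH:5][CH2:1][N:2](C)[C@H:8]1C1CC1`, C3-C8 and C1-N2 form. C3-C7, C5-C1 and C8-N2 each drop to a single bond, and C7-C5 rises to a double bond. The step drawn here, read from left to right, is a hetero-Diels-Alder reaction of a diene with a heterodienophile. The methoxy group stands on C3, the cyclopropyl group on C8 and the methyl group on N2. The product carries a ring of six atoms, closed through N2 and C8, and C7-C5 is the double bond of that ring.

Between the two sides lies a saddle point at which the reacting atoms form a ring of six atoms. It is the exo form, with the cyclopropyl group as the reference group. That saddle point and the minima on both sides were optimised at B3LYP-D3(BJ)/def2-SVP, and each other level in this account is a single point on those geometries. What does going from the geometry's own level to each of the others do to the barrier? How high is the barrier at each level? And what reaction energy does each level assign to the step?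

The setting, unless another is named: electronic energy, B3LYP-D3(BJ)/def2-SVP, the gas phase, with a barrier measured from the separated molecules. The four other levels now come in turn, each set against the level of the geometry. Two of them touch the basis set alone. First, in electronic energy in the gas phase, the change from B3LYP-D3(BJ)/def2-SVP to B3LYP-D3(BJ)/6-31G(d)//B3LYP-D3(BJ)/def2-SVP moves the barrier, counted from the separated molecules, by 0.1 kcal/mol: the two values count as about the same. Second, in electronic energy in the gas phase, the change from B3LYP-D3(BJ)/def2-SVP to B3LYP-D3(BJ)/def2-TZVP//B3LYP-D3(BJ)/def2-SVP raises the barrier, counted from the separated molecules, by 4.6 kcal/mol. The remaining two levels change both the functional and the basis set. Third, in electronic energy in the gas phase, the change from B3LYP-D3(BJ)/def2-SVP to M06-2X/6-31G(d)//B3LYP-D3(BJ)/def2-SVP moves the barrier, counted from the separated molecules, by 1.0 kcal/mol: the two values count as about the same. Fourth, in electronic energy in the gas phase, the change from B3LYP-D3(BJ)/def2-SVP to M06-2X/def2-TZVP//B3LYP-D3(BJ)/def2-SVP raises the barrier, counted from the separated molecules, by 4.8 kcal/mol.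

Now the barriers themselves. Level after level on the same structures (the saddle point and the minima on both sides, from B3LYP-D3(BJ)/def2-SVP), the barrier in electronic energy above the separated molecules in the gas phase reads 21.3 kcal/mol at B3LYP-D3(BJ)/def2-SVP, 21.2 kcal/mol at B3LYP-D3(BJ)/6-31G(d), 25.9 kcal/mol at B3LYP-D3(BJ)/def2-TZVP, 22.3 kcal/mol at M06-2X/6-31G(d) and 26.1 kcal/mol at M06-2X/def2-TZVP.

The reaction energies come in the same order of levels, for the whole step from the two reactants to the ring. The geometry's own level opens the series with a reaction energy of -23.2 kcal/mol at B3LYP-D3(BJ)/def2-SVP in the gas phase, in electronic energy, between the separate, relaxed molecules of the two sides. The first of the basis-set changes brings a reaction energy of -22.5 kcal/mol at B3LYP-D3(BJ)/6-31G(d)//B3LYP-D3(BJ)/def2-SVP in the gas phase, in electronic energy, between the separate, relaxed molecules of the two sides. The second brings a reaction energy of -15.6 kcal/mol at B3LYP-D3(BJ)/def2-TZVP//B3LYP-D3(BJ)/def2-SVP in the gas phase, in electronic energy, between the separate, relaxed molecules of the two sides. The third level in the series of shifts brings a reaction energy of -28.9 kcal/mol at M06-2X/6-31G(d)//B3LYP-D3(BJ)/def2-SVP in the gas phase, in electronic energy, between the separate, relaxed molecules of the two sides. The series closes with a reaction energy of -23.1 kcal/mol at M06-2X/def2-TZVP//B3LYP-D3(BJ)/def2-SVP in the gas phase, in electronic energy, between the separate, relaxed molecules of the two sides.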